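Question: for the fragmentation of `[H]/[N:5]=[C:3]([CH2:1][CH2:6][CH3:4])\C(C)=N\[H]` into `[H]/N=C(\C)C(=C)N` and `C=C`, how high is the barrier, how long are the two bonds to the moving hydrogen at the transition state, and where on the path does the saddle point lie?

The forecaster thought at once of a retro-ene fragmentation. The drawn structures give the bookkeeping. H4 leaves the terminal carbon C4 of the propyl chain and goes to the imine nitrogen N5, so C4-H4 breaks and N5-H4 forms. In the same step C1-C6 breaks and the two-carbon unit C6-C4 departs as the second product. C4-C6 rises to a double bond, C1-C3 rises to a double bond, and C3-N5 drops to a single bond. The reacting atoms N5, C3, C1, C6, C4 and H4 form a ring of six atoms at the transition state.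

On the barrier, the forecaster reasoned that the second imine group next to C3 would conjugate with the new double bond and with the nitrogen lone pair in the product (a mistake as to the lone pair, which can delocalise from N5 onto C1 but not into that imine), and that this should pull down the product and with it the transition state. It reasoned further that an imine nitrogen should take up a hydrogen more readily than a carbon end would. Against this, the forecaster argued that a carbon-carbon and a carbon-hydrogen bond are given up in one motion, so the climb was expected to stay that of a thermal fragmentation. On the geometry, the forecaster pictured the hydrogen roughly midway in its transfer. The distance to C4 was expected to be somewhat longer than the distance to N5, since the forecaster thought of bonds from nitrogen to hydrogen as the shorter kind. The forecaster judged the overall position of the transition state to be central.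

Now the computed result, beginning with the geometry. On the donor side the optimised structures have C4-H4 measuring 1.10 Å at the reactant end of the path and C4-H4 measuring 1.68 Å at the transition state. The forecast of 1.38 Å for C4-H4 was 0.30 Å too short. On the acceptor side the saddle point shows N5-H4 measuring 1.11 Å, next to N5-H4 measuring 1.01 Å at the product end of the path. For this new bond, the blind forecast of 1.30 Å for N5-H4 at the transition state was 0.19 Å too long. The carbon skeleton goes from C1-C6 measuring 1.54 Å at the reactant end of the path to C1-C6 measuring 1.91 Å at the transition state. The saddle point carries a single imaginary frequency of 633i cm-1, and of the stretching of the three forming and breaking bonds in the imaginary mode, C4-H4 makes up 61%.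

The height of the climb needs a convention: unless something else is named, an energy here is an electronic energy at ωB97M-V/def2-TZVP on geometries from B3LYP-D3(BJ)/def2-SVP in the gas phase, and a barrier is counted from the minimum at the reactant end of the path. The calculation finds a barrier in electronic energy above the minimum at the reactant end of the path at ωB97M-V/def2-TZVP//B3LYP-D3(BJ)/def2-SVP in the gas phase that comes to 53.6 kcal/mol. The blind forecast of 46.0 kcal/mol for the barrier in electronic energy above the minimum at the reactant end of the path at ωB97M-V/def2-TZVP//B3LYP-D3(BJ)/def2-SVP in the gas phase was 7.6 kcal/mol too low. The two fragments lie at a 22.5 kcal/mol reaction energy in electronic energy between the minima at the two ends of the path at ωB97M-V/def2-TZVP//B3LYP-D3(BJ)/def2-SVP in the gas phase.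

What remains is the place of the saddle point on the path, which is read from bond orders; bond orders are Wiberg bond orders in the IAO basis and charges are IAO charges, at B3LYP-D3(BJ)/def2-SVP. For the hydrogen transfer, N5-H4 has covered 77% of the way to its product bond order at the transition state and C4-H4 has covered 78% of the way to its product bond order. In the carbon skeleton, C1-C6 has covered 41% of the way to its product bond order. Over all three, the three forming and breaking bonds have made 65% of their change in bond order on average. As to the position, the blind forecast that the transition state would be central does not hold: the saddle point is late.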